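`C[C@@H:6](C1OCCO1)[C:4](=O)[CH:1]=[N+:5]=[N-:3]>>C[C@@H:6](C1OCCO1)[CH:1]=[C:4]=O.[N:5]#[N:3]`

`C[Si](C)(C)C[C@H:6](C)[C:4](=O)[CH:1]=[N+:5]=[N-:3]>>C[Si](C)(C)C[C@H:6](C)[CH:1]=[C:4]=O.[N:5]#[N:3]`

The pair shown is made of two reactions of a single class: each time, from left to right as drawn, a Wolff rearrangement.

The 1,3-dioxolan-2-yl member and the (trimethylsilyl)methyl member share one reacting chain: on each left-hand side stands a single molecule, a diazo ketone in which C6 is bonded to the carbonyl carbon C4, C4 to the CH carbon C1, C1 to N5, and N5 to the terminal nitrogen N3. Each right-hand side holds two separate molecules: a ketene, with C6 on C1 and the oxygen on C4, and dinitrogen, made of N5 and N3. The bond changes are the same in the two reactions. C6-C1 forms. C4-C1 rises to a double bond. N5-N3, a double bond on the left-hand side, is a triple bond on the right-hand side. C6-C4 breaks, and C1-N5 breaks. The one group that is changed stands directly on C6, an atom whose bonds change, on the left-hand and the right-hand side alike. In the 1,3-dioxolan-2-yl member it is a five-membered ring of three carbons and two oxygens, attached to C6 through the ring carbon between the two oxygens. In the (trimethylsilyl)methyl member it is a methylene carbon attached to C6 and to a silicon that bears three methyl groups.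

One definition serves both members: right-hand side less left-hand side, taken between the separate, relaxed molecules of the two sides; what is compared throughout is the electronic reaction energy in the gas phase; lower means more negative or less positive, and a lower member is named only where the two differ by more than 1.0 kcal/mol; at neither level is a structure relaxed again: reactants and products stand as optimised at B3LYP-D3(BJ)/def2-SVP.

The 1,3-dioxolan-2-yl member's reaction energy at B3LYP-D3(BJ)/def2-SVP amounts to -23.1 kcal/mol, the (trimethylsilyl)methyl member's to -20.8 kcal/mol; the 1,3-dioxolan-2-yl member's reaction energy is the lower of the two, by 2.3 kcal/mol.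

At B3LYP-D3(BJ)/def2-TZVP, -28.8 kcal/mol is computed as the reaction energy of the 1,3-dioxolan-2-yl member, -27.1 kcal/mol as that of the (trimethylsilyl)methyl member; the 1,3-dioxolan-2-yl member's reaction energy is the lower of the two, by 1.7 kcal/mol.

On paper, the (trimethylsilyl)methyl member's reaction forwards and the 1,3-dioxolan-2-yl member's backwards add up to an exchange, whose energy is the (trimethylsilyl)methyl member's reaction energy less the 1,3-dioxolan-2-yl member's.

Putting B3LYP-D3(BJ)/def2-TZVP in place of B3LYP-D3(BJ)/def2-SVP shifts the 1,3-dioxolan-2-yl member's reaction energy by -5.7 kcal/mol and the (trimethylsilyl)methyl member's by -6.3 kcal/mol; the difference was +2.3 kcal/mol and becomes +1.7 kcal/mol: a change of 0.6 kcal/mol.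

For this class the count runs over 135 pairs, which draw on 108 reactions: by size, reaction energies shift by 5.7 kcal/mol in the median and differences change by 0.4 kcal/mol; eight in ten differences change by no more than 0.8 kcal/mol; ranking is possible at B3LYP-D3(BJ)/def2-SVP for 63 pairs: at B3LYP-D3(BJ)/def2-TZVP the ranking comes out the same in 53, opposite in none, too close to call in 10; this pair is one of the pairs counted for the class.

If a pair is a new one of this class, carry the difference at B3LYP-D3(BJ)/def2-SVP over unchanged; eight times out of ten the difference at B3LYP-D3(BJ)/def2-TZVP lies within 0.8 kcal/mol of that; the ranking is kept in 53 of 63 ranked pairs; for a single reaction energy the median shift is 5.7 kcal/mol: at least twice a difference's 0.4 kcal/mol; whether either level is right in itself, these counts do not say.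

For this pair the rule is off by 0.6 kcal/mol, a miss within the 0.8 kcal/mol that covers eight pairs in ten; the ranking is the same both times: the 1,3-dioxolan-2-yl member lies lower at B3LYP-D3(BJ)/def2-SVP and at B3LYP-D3(BJ)/def2-TZVP.

How often such an estimate holds was counted on some computed cases of the class; for further cases it may hold less often.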